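I start with what is drawn: `FC(F)(F)Oc1ccc([C:10]2=[CH:6][C:8](=[O:1])[C:2](=[O:5])[O:4]2)cc1>>FC(F)(F)Oc1ccc([C:10]([CH:6]=[C:8]=[O:1])=[O:4])cc1.[C-:2]#[O+:5]`. The ring on the left has five atoms. I read it as C10, C6, C8, C2, O4 and back to C10. C2 carries the carbonyl oxygen O5 and sits between O4 and C8. C8 carries the carbonyl oxygen O1. C6 holds one hydrogen. C10 carries the aryl ring with its para trifluoromethoxy group. The step drawn here, read from left to right, is a loss of carbon monoxide from a furan-2,3-dione to an alpha-oxoketene.

Now the bonds. Two bonds break: O4-C2 and C2-C8. C2 leaves with O5 as carbon monoxide, and C2-O5 rises to a triple bond. O4-C10 rises to a double bond. C8-C6 rises to a double bond. C6-C10 drops to a single bond. I take that as my starting point.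

From the structures alone one would expect the two breaking bonds to differ. The forecaster reasoned that a link between two adjacent carbonyl carbons would be weak. It reasoned that the lone pairs on O4 would make O4-C2 the stiffer bond. The forecaster concluded that C2-C8 would break first and that O4-C2 would release C2 only afterwards. Such a sequence should give a path in two stages. The saddle point should come late, with C2-C8 essentially gone. The forecaster judged that the distant aryl group would do little to the cost of cleaving two ring bonds. It pictured a thermal process that would need sustained heating.

Now I follow the path myself. Unless something else is named, an energy here is an electronic energy at B3LYP-D3(BJ)/def2-SVP in the gas phase, and a barrier is counted from the minimum at the reactant end of the path. By bond order is meant the Wiberg bond order in the IAO basis. I keep my eyes on O4-C2 and C2-C8. 25% into the stretch of the path in which the bonds change, the electronic energy at B3LYP-D3(BJ)/def2-SVP in the gas phase stands at 21.3 kcal/mol above the minimum at the reactant end of the path; O4-C2 is 1.81 Å long (bond order 0.51), C2-C8 is 1.78 Å long (0.68).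

Where does the transition state lie? The transition state lies at 49% of the stretch of the path in which the bonds change. How high is it? The calculation gives a barrier of 27.7 kcal/mol in electronic energy above the minimum at the reactant end of the path at ωB97M-V/def2-TZVP//B3LYP-D3(BJ)/def2-SVP in the gas phase. Next comes a barrier of 28.1 kcal/mol in electronic energy above the minimum at the reactant end of the path at B3LYP-D3(BJ)/def2-SVP in the gas phase. The blind forecast of 31.0 kcal/mol for the barrier in electronic energy above the minimum at the reactant end of the path at B3LYP-D3(BJ)/def2-SVP in the gas phase came out 2.9 kcal/mol too high.

For the position of the saddle point, the blind forecast that the transition state would be late holds: judged by how far the bond changes have come at the transition state, 68% on average (under 40% early, over 60% late), the transition state is late; the per cent of the stretch says where it lies on the way, which is another measure.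

Do the two ring bonds break together or one after the other? The blind forecast that C2-C8 would change before O4-C2 along the path does not hold: along the path O4-C2 changes before C2-C8. I pin that down bond by bond. O4-C2 reaches half of its change at 26% of the stretch of the path in which the bonds change, and C2-C8 reaches half of its change at 43% of that stretch. The blind forecast that the path would run in two stages does not hold: the path has a single stage.

I return to O4-C2 and C2-C8. 50% into the stretch of the path in which the bonds change, the electronic energy at B3LYP-D3(BJ)/def2-SVP in the gas phase stands at 28.1 kcal/mol above the minimum at the reactant end of the path; O4-C2 is 2.08 Å long (bond order 0.24), C2-C8 is 2.09 Å long (0.34). The point at 50% of that stretch is not the path's end: its energy stands 9.3 kcal/mol above the minimum at the product end of the path. The calculation arrives at an 18.8 kcal/mol reaction energy in electronic energy between the minima at the two ends of the path at B3LYP-D3(BJ)/def2-SVP in the gas phase.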